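In `Fc1ccccc1[C:6]([O:8][CH2:9][C:3]#[CH:4])=[CH2:5]>>Fc1ccccc1[C:6](=[O:8])[CH2:5][CH:4]=[C:3]=[CH2:9]`, the bond to be made is C5-C4, between the two carbon termini of the molecule, and the bond to be broken is O8-C9, the link from the ether oxygen to the propargylic carbon.

As drawn, from left to right, this step is a propargyl Claisen-type [3,3]-sigmatropic rearrangement to an allene.

The reactant `[CH:4]#[C:3][CH2:9][O:8][C:6](=[CH2:5])c1ccccc1F` is an enol ether that also carries a terminal alkyne. In it, C5 is the methylene end of the enol double bond, C4 is the alkyne carbon bearing one hydrogen, and C9 is the methylene carbon on the oxygen. C6 bears a fluorophenyl ring, whose fluorine stands ortho to C6. The product `[CH2:9]=[C:3]=[CH:4][CH2:5][C:6](=[O:8])c1ccccc1F` is an open-chain aryl ketone that ends in an allene. C6 is now the carbonyl carbon, with O8 as its oxygen, and C5 is a methylene carbon linking C6 to C4. C6-O8 rises to a double bond, and C5-C6 drops to a single bond. C9-C3 rises to a double bond, and the triple bond C3-C4 becomes a double bond. C3 bears two double bonds in the product, and C9 is the methylene end of the allene. The six atoms C4, C3, C9, O8, C6 and C5 make up the ring of the transition state.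

A single level serves throughout, B3LYP-D3(BJ)/def2-SVP in the gas phase, for geometries and harmonic frequencies too; in this class one molecule becomes another; for both reaction energies the reactant side's energy is taken off the product side's: a difference between the reactant and the product, each at its lowest located minimum.

The electronic reaction energy of this step, -28.5 kcal/mol, becomes -28.9 kcal/mol with zero-point energy: the correction amounts to -0.4 kcal/mol.

Zero-point energy is what vibrations hold even at absolute zero; no molecule is gained or lost here, so the correction reflects stiffer or softer vibrations, not more or fewer of them.

Taking every class together, over 14,077 computed steps in which one molecule becomes another, none larger than 26 non-hydrogen atoms, the correction has a median of 0.0 kcal/mol, and four in five lie between -0.9 kcal/mol and +1.8 kcal/mol; so a step of no known class is estimated by its electronic reaction energy unchanged, with 1.8 kcal/mol as the margin.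

The 197 steps counted for this class have their median correction at -0.9 kcal/mol, and four in five of the corrections lie between -1.2 kcal/mol and -0.3 kcal/mol; the step told here stands inside that range.

The finer rule puts the reaction energy with zero-point energy of a further step of the class at its electronic reaction energy less 0.9 kcal/mol, margin 0.6 kcal/mol, as far as that range reaches from the median; such a margin covers the correction alone and says nothing of how accurate either reaction energy is.

On this step the coarser rule adds nothing: -28.5 kcal/mol against -28.9 kcal/mol computed, 0.4 kcal/mol apart, inside the coarser rule's margin of 1.8 kcal/mol.

Worked with the class's median, -28.5 kcal/mol less 0.9 kcal/mol comes to -29.4 kcal/mol, 0.5 kcal/mol from the computed -28.9 kcal/mol, inside the class's margin of 0.6 kcal/mol; the nearer estimate is the coarser one.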